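The forecaster could see the drawn structures, the list of bonds that change, and the method to be used; it could see no number from the calculation. The reactant is `CC(C)=C(N)N(C)C`, written with labels as `C[C:3](=[C:2](N)[N:5](C)C)[CH3:4]`. C3 and C2 share a double bond. C3 bears two methyl groups, and one of them is C4. C2 bears an amino group and the dimethylamino nitrogen N5. The products are `C[N:5](C)[CH3:4]` and `C[C:3]#[C:2]N`. Setting the two sides next to each other, C4-N5 forms, C4-C3 breaks and N5-C2 breaks, and the four reacting atoms make up a ring of four at the saddle point.

The forecaster reasoned that a methyl group should migrate poorly in so tight a ring. It argued that the migrating carbon would have to bridge two centres with one orbital, and that the new bond to nitrogen would be weaker than the carbon-carbon bond given up. The forecaster thought that the lone pair on N5 and the amino group on C2 would help somewhat. It judged that turning an alkene into an alkyne should cost energy in itself, so the barrier was expected to be very high. On geometry, the forecaster pictured the methyl carbon roughly between its old and its new partner, so that C4-C3 would be strongly stretched. It expected N5-C2 to be stretched well beyond a normal single bond as well, though not yet severed. With all three bonds thought to be about equally changed, the forecaster concluded that the transition state would be central.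

Now the geometry of the saddle point. The calculation gives 2.01 Å for C4-N5 and 2.38 Å for C4-C3 and 1.47 Å for N5-C2 at the transition state. To judge what those distances mean for the bonding, a definition is needed: by bond order is meant the Wiberg bond order in the IAO basis, by charge the IAO charge, at B3LYP-D3(BJ)/def2-SVP on the data set's geometries. On that scale the calculation gives C4-N5 with a bond order of 0.45 at the transition state and C4-C3 with a bond order of 0.46. For the bond between the nitrogen and the alkene carbon, the bond order of N5-C2 at the transition state, 0.90, is larger than that of C4-C3, 0.46. On how far each has changed: C4-N5 has made 43% of its change in bond order at the transition state, and C4-C3 has made 56% of its change in bond order. For the third bond, N5-C2 has made 16% of its change in bond order. The three bonds have thus changed less evenly than the forecaster expected. Two comparisons can be made within this one picture: at the transition state, N5-C2 is less advanced than C4-N5, and at the transition state, C4-C3 is further along than N5-C2. As an average, the three forming and breaking bonds have made 38% of their change in bond order on average at the transition state. The calculation also gives a synchronicity of 0.71 at the transition state. The methyl carbon carries a charge of -0.30 e on C4 at the transition state, next to a charge of -0.07 e on N5.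

Next the energies, and a word on how they are counted: barriers are counted from the reactant as the data set optimised it on its own; unless something else is named they are given in electronic energy, in the gas phase, at B3LYP-D3/TZVP. The saddle point and the energies, at B3LYP-D3/TZVP, come from the RGD1 data set, which assigned the saddle point to this reaction with a trained classifier and reports no path followed from it at a DFT level; ours, on the data set's geometries, are the bond orders and charges, at B3LYP-D3(BJ)/def2-SVP. For the step as written the calculation gives a barrier in electronic energy at B3LYP-D3/TZVP in the gas phase (above the reactant as the data set optimised it on its own) that comes to 105.5 kcal/mol. Between the two sides it gives a reaction energy in electronic energy at B3LYP-D3/TZVP in the gas phase (between the molecules of the two sides, each as the data set optimised it on its own) that comes to 39.4 kcal/mol. For the back reaction, trimethylamine adding to the ynamine, it gives a reverse barrier in electronic energy at B3LYP-D3/TZVP in the gas phase (above the separate products, each as the data set optimised it on its own) that comes to 66.1 kcal/mol.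

That leaves the four items to be set against these numbers, one by one. On the height of the barrier: the blind forecast of 68.0 kcal/mol for the barrier in electronic energy at B3LYP-D3/TZVP in the gas phase (above the reactant as the data set optimised it on its own) was 37.5 kcal/mol too low. On the carbon-carbon bond to the methyl group: the blind forecast of 2.10 Å for C4-C3 at the transition state was 0.28 Å too short. On the bond from the nitrogen to C2: the forecast of 1.95 Å for N5-C2 was 0.48 Å too long. On the place of the saddle point between the two sides: the blind forecast that the transition state would be central does not hold: this is an early transition state.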